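The 2-pyridyl member: `C[C:9](=[O:7])[C:3](c1ccccn1)=[C:2]=[O:4].C[C:10](C(F)(F)F)=[O:1]>>C[C:9]1=[C:3](c2ccccn2)[C:2](=[O:4])[O:1][C@:10](C)(C(F)(F)F)[O:7]1`. The propyl member: `CCC[C:3](=[C:2]=[O:4])[C:9](C)=[O:7].C[C:10](C(F)(F)F)=[O:1]>>CCC[C:3]1=[C:9](C)[O:7][C@:10](C)(C(F)(F)F)[O:1][C:2]1=[O:4]`.

The two reactions shown share their class: either one, taken from left to right as drawn, is a [4+2] cycloaddition of an alpha-oxoketene with a carbonyl compound to a 1,3-dioxin-4-one.

The 2-pyridyl member has a 2-pyridyl group on C3 where the propyl member has a propyl group. On the left-hand side of each reaction stand two separate molecules. One is the alpha-oxoketene, in which C3 is double-bonded to C2, C2 is double-bonded to O4, and C3 also bears the carbonyl carbon C9, with its oxygen O7 and a methyl group. The other, shared by both members, is a ketone whose carbonyl carbon C10, double-bonded to O1, bears a methyl group and a trifluoromethyl group. The right-hand side of each reaction is a single molecule with a six-membered ring that contains two oxygen atoms. That ring runs from O7 through C9, C3, C2 and O1 to C10, which closes back on O7. The new bonds are O7-C10 and C2-O1. C9-C3 rises to a double bond, while O7-C9, C3-C2 and C10-O1 each drop to a single bond. No pair of atoms bonded on the left-hand side is separated on the right-hand side. The changed group stands on C3 on both sides, directly on an atom whose bonds change. The 2-pyridyl group is joined to C3 through a ring carbon next to its nitrogen, which lies two bonds from C3; the propyl group is joined through the end carbon of its chain.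

The reaction energies compared are electronic ones, for the gas phase; lower means more negative or less positive, and a lower member is named only where the two differ by more than 1.0 kcal/mol; the same structures, those optimised at B3LYP-D3(BJ)/def2-SVP, are used at both levels; both reaction energies are defined alike: the difference between the separate, relaxed molecules of the two sides, with the left-hand side subtracted. The 2-pyridyl member's reaction energy at M06-2X/def2-TZVP amounts to -30.3 kcal/mol, the propyl member's to -33.3 kcal/mol: a difference of 3.0 kcal/mol, and the propyl member lies lower. Taken at ωB97M-V/def2-TZVP, the reaction energy is -28.7 kcal/mol in the 2-pyridyl member's case and -32.1 kcal/mol in the propyl member's; the difference comes to 3.4 kcal/mol, and the lower value belongs to the propyl member. The difference, the propyl member's reaction energy less the 2-pyridyl member's, is what a formal exchange would cost or give: the propyl member's reaction forwards together with the 2-pyridyl member's backwards. The shifts from M06-2X/def2-TZVP to ωB97M-V/def2-TZVP are +1.6 kcal/mol (the 2-pyridyl member) and +1.2 kcal/mol (the propyl member): the difference goes from -3.0 kcal/mol to -3.4 kcal/mol, a change of 0.4 kcal/mol. From 468 reactions of this class 824 pairs were formed and counted: 0.3 kcal/mol is the median size of a difference's change, 1.9 kcal/mol that of a reaction energy's shift; in eight pairs out of ten the change is 0.5 kcal/mol or less; a lower member can be named at M06-2X/def2-TZVP in 567 pairs: at ωB97M-V/def2-TZVP the same member is lower in 527, the other in none, and the call is too close in 40; this pair is part of that count. Looking ahead to the next pair of this class, the difference at M06-2X/def2-TZVP serves as the estimate at ωB97M-V/def2-TZVP, to within 0.5 kcal/mol eight times out of ten; in 527 of the 567 ranked pairs the lower member stays the same; single reaction energies are shifted at least twice as much, 1.9 kcal/mol against 0.3 kcal/mol in the median; the counts compare one setting with the other and give no verdict on either level. Held against that rule, this pair's difference changes by 0.4 kcal/mol, within the rule's 0.5 kcal/mol; the propyl member stays the lower member, at M06-2X/def2-TZVP and at ωB97M-V/def2-TZVP.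

How often such an estimate holds was counted on some computed cases of the class; for further cases it may hold less often.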